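`COc1cccc([N:7]2[CH2:8][C:9]2(C#N)C#N)c1`

On the left of the board we have a three-membered ring with one nitrogen and two carbons. N7 carries an aryl ring with a methoxy group meta to the nitrogen, C8 is a methylene end with two hydrogens, and C9 carries two cyano groups. We write the whole step as `COc1cccc([N:7]2[CH2:8][C:9]2(C#N)C#N)c1>>COc1cccc([N+:7](=[CH2:8])[C-:9](C#N)C#N)c1`. On the right the ring is gone: C9-C8 breaks, N7-C8 rises to a double bond, N7 has a formal positive charge and C9 a formal negative charge. The aryl ring, its methoxy group and both cyano groups stay as they are. As drawn, from left to right, this step is a ring opening of an aziridine to an azomethine ylide.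

Now for our questions. How high is the saddle point between the ring and the open form? Where does the open form lie against the ring? And how far does each of those two numbers differ from one level to the next?

We find the geometries at B3LYP-D3(BJ)/def2-SVP: the saddle point and the minima on both sides are optimised there, and every other level we use is a single point on those geometries. The level is B3LYP-D3(BJ)/def2-SVP in the gas phase and the energies are given in electronic energy, unless something else is named; a barrier is counted from the reactant at its lowest located minimum. Starting from the ring, the calculation gives a barrier in electronic energy above the reactant at its lowest located minimum at B3LYP-D3(BJ)/def2-SVP in the gas phase that comes to 24.0 kcal/mol. For the open form against the ring we write down a reaction energy in electronic energy between the separate, relaxed molecules of the two sides at B3LYP-D3(BJ)/def2-SVP in the gas phase that comes to -2.0 kcal/mol.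

Now we turn to the two levels that differ from the geometry's own in the basis set alone. The first of the two brings a barrier in electronic energy above the reactant at its lowest located minimum at B3LYP-D3(BJ)/6-31G(d)//B3LYP-D3(BJ)/def2-SVP in the gas phase that comes to 25.5 kcal/mol. Next to it we write a reaction energy in electronic energy between the separate, relaxed molecules of the two sides at B3LYP-D3(BJ)/6-31G(d)//B3LYP-D3(BJ)/def2-SVP in the gas phase that comes to -0.7 kcal/mol. Set against B3LYP-D3(BJ)/def2-SVP, B3LYP-D3(BJ)/6-31G(d)//B3LYP-D3(BJ)/def2-SVP raises the barrier, counted from the reactant at its lowest located minimum, by 1.5 kcal/mol, both in electronic energy in the gas phase.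

The second of the two comes with a barrier in electronic energy above the reactant at its lowest located minimum at B3LYP-D3(BJ)/def2-TZVP//B3LYP-D3(BJ)/def2-SVP in the gas phase that comes to 24.5 kcal/mol. Its partner on the board is a reaction energy in electronic energy between the separate, relaxed molecules of the two sides at B3LYP-D3(BJ)/def2-TZVP//B3LYP-D3(BJ)/def2-SVP in the gas phase that comes to -2.6 kcal/mol. Set against B3LYP-D3(BJ)/def2-SVP, B3LYP-D3(BJ)/def2-TZVP//B3LYP-D3(BJ)/def2-SVP moves the barrier, counted from the reactant at its lowest located minimum, by 0.5 kcal/mol, which counts as about the same, both in electronic energy in the gas phase.

Next we keep the basis set of the geometry's own level and change the functional. That puts on the board a barrier in electronic energy above the reactant at its lowest located minimum at ωB97X-D/def2-SVP//B3LYP-D3(BJ)/def2-SVP in the gas phase that comes to 29.7 kcal/mol. Beside it we place a reaction energy in electronic energy between the separate, relaxed molecules of the two sides at ωB97X-D/def2-SVP//B3LYP-D3(BJ)/def2-SVP in the gas phase that comes to 5.2 kcal/mol. Set against B3LYP-D3(BJ)/def2-SVP, ωB97X-D/def2-SVP//B3LYP-D3(BJ)/def2-SVP raises the barrier, counted from the reactant at its lowest located minimum, by 5.7 kcal/mol, both in electronic energy in the gas phase.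

The last level differs from the geometry's own in both functional and basis set. What we note for the saddle point is a barrier in electronic energy above the reactant at its lowest located minimum at ωB97M-V/def2-TZVP//B3LYP-D3(BJ)/def2-SVP in the gas phase that comes to 31.9 kcal/mol. The open form against the ring comes out with a reaction energy in electronic energy between the separate, relaxed molecules of the two sides at ωB97M-V/def2-TZVP//B3LYP-D3(BJ)/def2-SVP in the gas phase that comes to 6.3 kcal/mol. Set against B3LYP-D3(BJ)/def2-SVP, ωB97M-V/def2-TZVP//B3LYP-D3(BJ)/def2-SVP raises the barrier, counted from the reactant at its lowest located minimum, by 7.9 kcal/mol, both in electronic energy in the gas phase.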